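Let us put the two structures side by side, `C/[CH:6]=[CH:7]\C[C:1](=O)[CH:5]=O` on the left of the board and `C[CH:6]([CH:5]=O)[CH:7]1C[C:1]1=O` on the right, and begin where the forecaster began. On seeing them, the forecaster thought of a sigma bond between two carbonyl carbons being added across an alkene. We can read the same thing off the drawing. C1 is the ketone carbon and C5 is the aldehyde carbon next to it. C6 and C7 are the two alkene carbons, with the methyl group on C6 and a methylene group linking C7 to C1. In the product the formyl carbon C5 sits on C6, and C1 is tied to C7, so C1, C7 and the methylene carbon make a three-membered ring that carries a carbonyl group.

Now the forecaster's reasoning toward the barrier. The forecaster judged that the bond between the two carbonyl carbons should not cleave readily. It reasoned that an alkene bearing only a methyl group would offer no polarisation to help. The forecaster also thought that the small carbonyl-bearing ring would make the product costly, so that the step should run against the energy. It expected an extra cost from the twisted arrangement in which both carbonyl carbons would have to reach their alkene carbons in one motion. A very demanding barrier was expected.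

From the same thought about the energy, the forecaster inferred that the transition state should lie toward the product side, with the new bonds expected to be fairly short and the old one expected to be largely broken. The forecaster pictured C5 as the migrating group, and it expected the contact from C5 to C6 to be the slightly longer of the two new ones.

So much for reading the drawing; we turn to the optimised saddle point, where the reacting atoms C1, C5, C6 and C7 form a ring of four. We start with the ring closure, and the geometry shows a C1-C7 distance of 1.92 Å at the transition state. The forecast of 2.05 Å for C1-C7 was 0.13 Å too long, which counts as a hit. Next we look at the formyl carbon on its way to the alkene, where we find a C5-C6 distance of 1.69 Å. For this contact, the forecast of 2.15 Å for C5-C6 was 0.46 Å too long. The guess that C5-C6 would be the longer of the new contacts does not hold: it is the shorter. The bond that has to go is the remaining edge to check, and it appears with a C1-C5 distance of 1.85 Å, against a C1-C5 distance of 1.55 Å at the reactant end of the path.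

How high is the climb? Before we write any energy on the board we fix the convention: energies are given in electronic energy at M06-2X/def2-TZVP//B3LYP-D3(BJ)/def2-SVP in the gas phase, unless something else is named, and a barrier is counted from the minimum at the reactant end of the path. The calculation gives a barrier in electronic energy above the minimum at the reactant end of the path at M06-2X/def2-TZVP//B3LYP-D3(BJ)/def2-SVP in the gas phase that comes to 69.7 kcal/mol. The blind forecast of 49.0 kcal/mol for the barrier in electronic energy above the minimum at the reactant end of the path at M06-2X/def2-TZVP//B3LYP-D3(BJ)/def2-SVP in the gas phase was 20.7 kcal/mol too low. On the other side of the saddle point sits the product, with a reaction energy in electronic energy between the minima at the two ends of the path at M06-2X/def2-TZVP//B3LYP-D3(BJ)/def2-SVP in the gas phase that comes to 11.8 kcal/mol.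

What is left is the question of where along the way the saddle point stands, and for that we need bond orders. A word on definitions: bond orders are Wiberg bond orders in the IAO basis and charges are IAO charges, at B3LYP-D3(BJ)/def2-SVP. Going round the ring, C5-C6 has covered 68% of the way to its product bond order at the transition state, and C1-C7 has covered 28% of the way to its product bond order. For the breaking bond, C1-C5 has covered 46% of the way to its product bond order. We can also note that on average the three forming and breaking bonds stand at 47% of their change in bond order. As to the position of the saddle point, the blind forecast that the transition state would be late does not hold: this is a central transition state.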